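`COc1ccccc1[C@:9]1(C)[CH2:1][C:3](=O)[O:6]1`

The bonds to be made and broken lie between the labelled atoms C1, C3, C9 and O6 of the reaction as drawn: `COc1ccccc1[C@:9]1(C)[CH2:1][C:3](=O)[O:6]1>>COc1ccccc1[C:9](C)=[CH2:1].O=[C:3]=[O:6]`. The step drawn here, read from left to right, is a loss of carbon dioxide from a beta-lactone ([2+2] cycloreversion to an alkene). The reactant is a single molecule containing a four-membered ring with one ring oxygen and one carbonyl group. In that ring, C9 is bonded to C1 and O6, and C3 is bonded to C1 and O6. C3 is the carbonyl carbon and carries a second oxygen outside the ring. C1 is a methylene carbon with two hydrogens. C9 is drawn as a stereocentre and bears a methyl group and an aryl ring. That aryl ring carries a methoxy group on the carbon adjacent to the one bonded to C9. The product side holds two separate molecules. One is an aryl-substituted alkene, with C1 as its terminal methylene carbon and C9 as its inner alkene carbon, and it has no stereocentre as drawn. The other is carbon dioxide, in which C3 is double-bonded to both oxygens. C1-C3 breaks and C9-O6 breaks, and the ring is gone. C1-C9 rises to a double bond, and O6-C3 rises to a double bond. All energies are electronic energies in the gas phase; by reaction energy is meant the difference between the separate, relaxed molecules of the two sides; both levels are run on one set of geometries, from B3LYP-D3(BJ)/def2-SVP. This step's reaction energy reads -9.6 kcal/mol at B3LYP/def2-SVP and -5.2 kcal/mol at B3LYP-D3(BJ)/def2-SVP: the reaction energy shifts by +4.4 kcal/mol. Among the 172 steps counted for this class, the shift has a median of +4.2 kcal/mol, eight of ten from +3.4 kcal/mol to +4.8 kcal/mol; this step, one of those counted, lies inside that span. Given a further step of the class, the reaction energy at B3LYP-D3(BJ)/def2-SVP is estimated as the one at B3LYP/def2-SVP plus 4.2 kcal/mol, give or take 0.8 kcal/mol, as far as that span reaches from the median; such a margin covers the move from one level to the other and says nothing of the error left at the second. This step by the rule: -9.6 kcal/mol plus 4.2 kcal/mol comes to -5.4 kcal/mol; the calculation at B3LYP-D3(BJ)/def2-SVP has -5.2 kcal/mol, 0.2 kcal/mol away, inside the margin.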